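`C=[C:8](/[CH:1]=[N:6]/N)[CH2:5][CH3:4]`

Three bonds have to be made and broken in this step, N6-H4, C4-H4 and C5-C8, and you can read them off the reaction as drawn: `C=[C:8](/[CH:1]=[N:6]/N)[CH2:5][CH3:4]>>[CH2:4]=[CH2:5].C=[C:8]=[CH:1][NH:6]N`. By its class are meant the steps of two public data sets, computed anew, that share its pattern of bonds formed, broken and changed in order between the same elements.

What is the starting molecule? It is an open chain, a hydrazone with no ring and no formal charge. Start at N6: it carries an amino group and a double bond to C1. C1 bears one hydrogen and a single bond to C8. C8 carries a terminal methylene group through a double bond, and it also carries an ethyl group. In that ethyl group, C5 is the methylene carbon bound to C8 and C4 is the methyl carbon. H4 is one of the three hydrogens on C4.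

Which atom receives H4? N6 does: the N-H bond N6-H4 forms, and C4-H4 breaks. What becomes of the ethyl group? C5-C8 breaks as well, C5-C4 rises to a double bond, and these two carbons leave as ethene, `[CH2:4]=[CH2:5]`. And the rest of the chain? C8-C1 rises to a double bond, and C1-N6 drops to a single bond. That gives the second product, `C=[C:8]=[CH:1][NH:6]N`, in which C8 bears two double bonds, one to its methylene carbon and one to C1, and N6 bears the former H4, the amino group and C1. Both products are neutral as drawn. How do the reacting atoms connect at the saddle point? There they form a ring of six atoms: H4, C4, C5, C8, C1 and N6.

Electronic energies in the gas phase, barriers from the minimum at the reactant end of the path; both levels on geometries from B3LYP-D3(BJ)/def2-SVP. Between M06-2X/def2-TZVP and ωB97M-V/def2-TZVP this step's barrier moves by +1.3 kcal/mol: from 77.6 kcal/mol to 78.9 kcal/mol. Its class, 41 steps computed alike, has a median of +1.7 kcal/mol for that change, with eight of ten from +0.6 kcal/mol to +2.3 kcal/mol: this step lies inside that span. The barrier at M06-2X/def2-TZVP with the class's median added came within 1.1 kcal/mol of the barrier at ωB97M-V/def2-TZVP in eight of ten or more of these steps: allow for as much on a next step of the class. For this step too the sum came within the allowance: 79.3 kcal/mol, 0.4 kcal/mol from its barrier at ωB97M-V/def2-TZVP; with nothing added the two barriers lie 1.3 kcal/mol apart; this step is itself among the 41 steps counted.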